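What does the step `C[C@]1(C=O)C[C@H:7]2[N:1]=[N:3][C@@H:5]1[CH:4]=[N:9]2>>C[C@]1(C=O)C[CH:7]=[N:9][CH:4]=[CH:5]1.[N:3]#[N:1]` cost, and what does its transition state look like?

On seeing these structures the forecaster thought that the bridge of N1 and N3 would leave as dinitrogen, with a very strong triple bond as the driving force. As drawn, from left to right, this step is a retro-Diels-Alder loss of dinitrogen from the bicyclic adduct of an azine and an alkene.

Let us read the drawing slowly, as you could do at your desk. The reactant is a bicycle with C5 and C7 as its bridgeheads. One bridge is N1 and N3, doubly bonded to each other. A second is C4 and N9, also doubly bonded. The third runs through a methylene group and the quaternary carbon that bears the methyl and aldehyde groups. Two bonds break, C5-N3 and N1-C7. In the drawn product, C5-C4 rises to a double bond, C7-N9 rises to a double bond, and N9-C4 drops to a single bond. N3-N1 ends as the triple bond of dinitrogen. What remains is a six-membered ring.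

Now the forecaster's reasoning about the two breaking bonds. C7 sits between N1 and N9. The forecaster reasoned that the lone pair on N9 could feed electron density toward C7 as N1-C7 stretched. It concluded that N1-C7 should be the more advanced of the two bonds. The forecaster judged the methyl and aldehyde groups too remote to change that picture. So N1-C7 was expected to be stretched beyond C5-N3 at the transition state. The forecaster argued that the strongly exothermic loss of so stable a molecule should place the transition state early. Both bonds should then be stretched yet still far from severed, and it guessed a length for each. The forecaster guessed a figure for the barrier too, from the stable leaving molecule and the imine in the other bridge.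

With that in mind, we can turn to the calculation. Unless something else is named, an energy here is an electronic energy at ωB97M-V/def2-TZVP on geometries from B3LYP-D3(BJ)/def2-SVP in the gas phase, and a barrier is counted from the reactant at its lowest located minimum. The path has a single stage. Across the whole step the calculation gives a -35.2 kcal/mol reaction energy in electronic energy between the separate, relaxed molecules of the two sides at ωB97M-V/def2-TZVP//B3LYP-D3(BJ)/def2-SVP in the gas phase.

How high is the climb on the way there? On the geometries optimised at B3LYP-D3(BJ)/def2-SVP, the saddle point's and those of the minima on both sides, the barrier in electronic energy above the reactant at its lowest located minimum in the gas phase comes to 7.5 kcal/mol at B3LYP-D3(BJ)/def2-SVP, 6.2 kcal/mol at B3LYP-D3(BJ)/def2-TZVP, 12.4 kcal/mol at ωB97X-D/def2-SVP, 11.1 kcal/mol at ωB97X-D/def2-TZVP and 10.8 kcal/mol at ωB97M-V/def2-TZVP. The blind forecast of 25.0 kcal/mol for the barrier in electronic energy above the reactant at its lowest located minimum at ωB97M-V/def2-TZVP//B3LYP-D3(BJ)/def2-SVP in the gas phase lies 14.2 kcal/mol over the calculated value.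

You may also ask what a surrounding medium does. Going from the gas phase to the SMD (solvation model based on density) continuum model of toluene at B3LYP-D3(BJ)/def2-SVP, in electronic energy, raises the barrier, counted from the reactant at its lowest located minimum, by 1.1 kcal/mol. Going from the gas phase to the SMD (solvation model based on density) continuum model of acetonitrile at B3LYP-D3(BJ)/def2-SVP, in electronic energy, raises the barrier, counted from the reactant at its lowest located minimum, by 2.4 kcal/mol.

Back to the two bonds that break, and to their lengths. The calculation has C5-N3 measuring 1.51 Å at the reactant end of the path and C5-N3 measuring 1.87 Å at the transition state. The forecast of 2.10 Å for C5-N3 is 0.23 Å longer than the calculated value. At the other bridgehead the optimised structures carry N1-C7 measuring 1.51 Å at the reactant end of the path and N1-C7 measuring 1.78 Å at the transition state. The forecast of 2.25 Å for N1-C7 is 0.47 Å longer than the calculated value. N1-C7 at the transition state, 1.78 Å, is shorter than C5-N3, 1.87 Å. The forecast that N1-C7 would be stretched beyond C5-N3 does not hold.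

Lengths are one measure, and bonding is another. By bond order is meant the Wiberg bond order in the IAO basis, by charge the IAO charge, at B3LYP-D3(BJ)/def2-SVP. The bond order of C5-N3 at the transition state, 0.55, and that of N1-C7, 0.60, are about the same. The bonds in the ring stand at the transition state with C5-C4 with a bond order of 1.26 at the transition state, C7-N9 with a bond order of 1.26 and N9-C4 with a bond order of 1.58. The departing pair of nitrogens shows N3-N1 with a bond order of 2.34.

Charge is the other thing to read along the way. The calculation sets a charge of -0.09 e on C5 at the reactant end of the path beside a charge of -0.12 e on C5 at the transition state. At the other bridgehead stands a charge of 0.05 e on C7 at the reactant end of the path, beside a charge of 0.06 e on C7 at the transition state. Among the departing nitrogens the pairs are a charge of -0.11 e on N3 at the reactant end of the path with a charge of -0.07 e on N3 at the transition state. The partner atom has a charge of -0.10 e on N1 at the reactant end of the path with a charge of -0.05 e on N1 at the transition state.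

That leaves your question about the look of the transition state: how far along the path does it stand? C5-N3 has covered 41% of the way to its product bond order, and N1-C7 has covered 36% of the way to its product bond order. On average the two breaking bonds stand at 38% of their change in bond order, with a synchronicity of 0.93 at the transition state. The blind forecast that the transition state would be early holds: the saddle point is early.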